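Start with the bonds in `C[C@:6]1(c2ccco2)[CH:1]=[CH:3][C:2]1=O>>C/[C:6](c1ccco1)=[CH:1]\[CH:3]=[C:2]=O`. C2-C6 breaks, and it is the one bond on the list of those that go; no bond forms between atoms that were apart. C1-C6 rises to a double bond, C2-C3 rises to a double bond, and C3-C1 drops to a single bond. The four-membered ring of C6, C1, C3 and C2 opens, while the methyl group and the furan ring stay on C6.

As drawn, from left to right, this step is an electrocyclic ring opening of a cyclobutenone to a vinylketene.

How high is the barrier? And when you quote it, which number do you mean? One saddle point can carry several numbers, all of them correct, depending on the kind of energy you count. Fix the convention now: what follows is electronic energy at ωB97M-V/def2-TZVP on geometries from B3LYP-D3(BJ)/def2-SVP in the gas phase, with each barrier counted from the minimum at the reactant end of the path, wherever nothing else is named.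

The saddle point stands at a barrier of 26.3 kcal/mol in electronic energy above the minimum at the reactant end of the path at ωB97M-V/def2-TZVP//B3LYP-D3(BJ)/def2-SVP in the gas phase. What happens when you add the zero-point energy of the vibrations? The calculation arrives at a barrier of 24.8 kcal/mol in electronic energy with zero-point energy above the minimum at the reactant end of the path at ωB97M-V/def2-TZVP//B3LYP-D3(BJ)/def2-SVP in the gas phase. And enthalpy? Here you have a barrier of 24.8 kcal/mol in enthalpy above the minimum at the reactant end of the path at ωB97M-V/def2-TZVP//B3LYP-D3(BJ)/def2-SVP in the gas phase. Now take the step to free energy with every vibration treated as harmonic. You get a barrier of 24.9 kcal/mol in free energy (harmonic, 1 atm) above the minimum at the reactant end of the path at ωB97M-V/def2-TZVP//B3LYP-D3(BJ)/def2-SVP in the gas phase.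

What can you do with the soft vibrations? Grimme's treatment gives each vibration an entropy between that of a harmonic oscillator and that of a free rotor, the softer the vibration the closer to the rotor, while zero-point energy and enthalpy stay harmonic. With that treatment you read a barrier of 24.8 kcal/mol in free energy (low modes after Grimme, 1 atm) above the minimum at the reactant end of the path at ωB97M-V/def2-TZVP//B3LYP-D3(BJ)/def2-SVP in the gas phase.

What about the standard state? For the other one, the harmonic treatment gives a barrier of 24.9 kcal/mol in free energy (harmonic, 1 M) above the minimum at the reactant end of the path at ωB97M-V/def2-TZVP//B3LYP-D3(BJ)/def2-SVP in the gas phase. The low-mode treatment at that standard state gives a barrier of 24.8 kcal/mol in free energy (low modes after Grimme, 1 M) above the minimum at the reactant end of the path at ωB97M-V/def2-TZVP//B3LYP-D3(BJ)/def2-SVP in the gas phase.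

Where does the step lead?

The step has a reaction energy that comes to -5.6 kcal/mol in electronic energy between the minima at the two ends of the path at ωB97M-V/def2-TZVP//B3LYP-D3(BJ)/def2-SVP in the gas phase.

It also has a reaction energy that comes to -10.8 kcal/mol in electronic energy between the minima at the two ends of the path at B3LYP-D3(BJ)/def2-SVP in the gas phase.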